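Which bonds have to be made and broken in `[CH:5]#[N+:4][NH-:7].O=[N+]([O-])/[CH:8]=[CH:2]/C1CC1>>O=[N+]([O-])[C@@H:8]1[CH:5]=[N:4][NH:7][C@H:2]1C1CC1`? As drawn, from left to right, this step is a 1,3-dipolar cycloaddition of a nitrile imine to an alkene. Two bonds form, C5-C8 and N7-C2, and you will find none that breaks outright. Now take the molecules one at a time. On the left stands the nitrile imine, `[CH:5]#[N+:4][NH-:7]`, a chain of three heavy atoms: C5, N4 and N7. What sits on each of them? C5 carries one hydrogen and a triple bond to N4. N4 carries the formal positive charge and has no substituent beyond its two neighbours in the chain. N7 carries one hydrogen and the formal negative charge. Its partner is the alkene `O=[N+]([O-])/[CH:8]=[CH:2]/C1CC1`, in which C8 and C2 are joined by a double bond. C8 bears a nitro group and one hydrogen, C2 bears a cyclopropyl group and one hydrogen, and you can read off the drawing that these two groups stand trans across C8-C2. Which end meets which? The carbon end of the chain, C5, meets the nitro-bearing C8, and the nitrogen end, N7, meets the cyclopropyl-bearing C2. In the same step C5-N4 drops to a double bond and C8-C2 drops to a single bond. N4-N7 is drawn as a single bond on both sides of the arrow. At the saddle point the reacting atoms form a ring of five atoms. And what is new in the product, `O=[N+]([O-])[C@@H:8]1[CH:5]=[N:4][NH:7][C@H:2]1C1CC1`? It has a five-membered ring, closed by C5-C8 and N7-C2, in which N4 and N7 carry no formal charge, and C8 and C2 are now stereocentres that keep their nitro and cyclopropyl groups. Geometries from B3LYP-D3(BJ)/def2-SVP; on them electronic energies in the gas phase, barriers from the separated molecules. This step's barrier reads 2.1 kcal/mol at B3LYP-D3(BJ)/def2-SVP and 5.0 kcal/mol at B3LYP-D3(BJ)/def2-TZVP, a move by +2.9 kcal/mol. Its class, 173 steps computed alike, has a median of +2.6 kcal/mol for that change, with eight of ten from +2.1 kcal/mol to +3.9 kcal/mol: this step lies inside that span. What to allow for on a next step of this class computed alike: 1.3 kcal/mol around the barrier at B3LYP-D3(BJ)/def2-SVP with the class's median added, as in eight of ten or more of these steps. Tried on this step: 4.7 kcal/mol expected, 5.0 kcal/mol found at B3LYP-D3(BJ)/def2-TZVP: off by 0.3 kcal/mol, inside the allowance.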